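Shown `[CH2:3]=[S+:7][O-:1].O=C/[CH:2]=[CH:5]/c1ccco1>>O=C[C@H:2]1[CH2:3][S:7][O:1][C@@H:5]1c1ccco1`, the forecaster thought of a three-atom dipole meeting a carbon-carbon double bond. As drawn, from left to right, this step is a 1,3-dipolar cycloaddition of a sulfine (a thiocarbonyl oxide) to an alkene. Partner A is `[CH2:3]=[S+:7][O-:1]`, which bears O1, C3 and S7, and partner B is `O=C/[CH:2]=[CH:5]/c1ccco1`, which bears C2 and C5.

What can be read off the drawing alone? S7 stands between C3 and O1. The double bond of partner B joins C2, which carries the formyl group, to C5, which carries the furyl ring. Two bonds form, C3-C2 and O1-C5. The product as drawn holds a five-membered ring.

The forecaster reasoned that the formyl group would pull electron density from the double bond and leave C5 the most electron-poor site. It reasoned that the furyl ring could stabilise a positive charge at C5. The forecaster expected C3-C2 to be well developed at the transition state, while O1-C5 should trail it. It expected the carbon-oxygen bond to be noticeably longer than the carbon-carbon bond. The forecaster judged the dipole fairly reactive and the double bond activated, and it thought the electronic barrier should be moderate. It reasoned that freezing the two partners into one ring would add an entropic cost to the free energy. With both bonds still distant from their final values, the transition state should be central.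

Before anything is asked of the energy, the geometry has to be pinned down. How many stages does the path have? The path has a single stage, and its saddle point carries a single imaginary frequency of 390i cm-1.

Two contacts have to be checked, one at a time. How long is the carbon-carbon contact? The optimised structure has C3-C2 at 2.10 Å at the transition state, and then C3-C2 at 1.55 Å at the product end of the path. The blind forecast of 2.12 Å for C3-C2 at the transition state is 0.02 Å longer than the calculated value and counts as a hit.

And the carbon-oxygen contact? The same structure shows O1-C5 at 2.32 Å, and then O1-C5 at 1.43 Å at the product end of the path. The blind forecast of 2.45 Å for O1-C5 at the transition state is 0.13 Å longer than the calculated value and counts as a hit.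

How far has each bond come? That question takes a second measure. Bond orders are Wiberg bond orders in the IAO basis and charges are IAO charges, at B3LYP-D3(BJ)/def2-SVP. The saddle point holds C3-C2 with a bond order of 0.45 at the transition state and O1-C5 with a bond order of 0.25. C3-C2 stands at 45% of its change in bond order, and O1-C5 stands at 26% of its change in bond order. The two forming bonds have made 36% of their change in bond order on average. The blind forecast that the transition state would be central does not hold: the saddle point is early.

Which of the two moves ahead? At the transition state, C3-C2 is further along than O1-C5, and along the path O1-C5 lags behind C3-C2. What of the motion across the saddle point? C3-C2 makes up 77% of the stretching of the two forming bonds in the imaginary mode.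

The bonds inside the partners need checking as well. The saddle point has C3-S7 with a bond order of 1.31 at the transition state, C2-C5 with a bond order of 1.35 and S7-O1 with a bond order of 1.16.

Has charge moved between the partners? Partner B has given up 0.08 e of charge at the transition state, and partner A has taken up 0.08 e of charge at the transition state. The two ends of the dipole can be inspected one by one. The calculation has -0.55 e on C3 at the reactant end of the path and -0.42 e on C3 at the transition state. For the oxygen end it has -0.78 e on O1 at the reactant end of the path and -0.72 e on O1 at the transition state. Which pair of frontier orbitals stands closer? The gap from the HOMO of partner B to the LUMO of partner A at B3LYP-D3(BJ)/def2-SVP, 4.1 eV, is smaller than the gap from the HOMO of partner A to the LUMO of partner B at B3LYP-D3(BJ)/def2-SVP, 5.0 eV.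

Only now come the energies. Barriers are counted from the complex of the two partners; unless something else is named they are given in free energy (harmonic, 1 atm), in the gas phase, at ωB97M-V/def2-TZVP//B3LYP-D3(BJ)/def2-SVP. The transition state computed for this step is the exo one.

Who pays for the shape of the saddle point? The electronic distortion energy of partner A at B3LYP-D3(BJ)/def2-SVP in the gas phase, 16.5 kcal/mol, is larger than that of partner B, 8.2 kcal/mol. What do the distorted partners get back? The calculation sets against this an electronic interaction energy of -16.2 kcal/mol between the two distorted partners at the transition state at B3LYP-D3(BJ)/def2-SVP in the gas phase.

How does the step end? It carries a -15.9 kcal/mol reaction energy in free energy (harmonic, 1 atm) between the minima at the two ends of the path at ωB97M-V/def2-TZVP//B3LYP-D3(BJ)/def2-SVP in the gas phase.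

How high is the pass? A first height is an 8.6 kcal/mol barrier in electronic energy above the separated molecules at B3LYP-D3(BJ)/def2-SVP in the gas phase. The height to settle on is a 27.8 kcal/mol barrier in free energy (harmonic, 1 atm) above the complex of the two partners at ωB97M-V/def2-TZVP//B3LYP-D3(BJ)/def2-SVP in the gas phase. The blind forecast of 23.0 kcal/mol for the barrier in free energy (harmonic, 1 atm) above the complex of the two partners at ωB97M-V/def2-TZVP//B3LYP-D3(BJ)/def2-SVP in the gas phase lies 4.8 kcal/mol under the calculated value.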